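In `C[S@:2](=O)[O:4][CH2:7][C:9]([N+](=O)[O-])=[CH2:3]>>C[S:2](=O)([CH2:3][C:9]([N+](=O)[O-])=[CH2:7])=[O:4]`, the bond to be made is C3-S2 and the bond to be broken is C7-O4. The step drawn here, read from left to right, is a [2,3] rearrangement of an allyl sulfinate to an allyl sulfone. The reactant `[CH2:3]=[C:9]([CH2:7][O:4][S@:2](C)=O)[N+](=O)[O-]` has a sulfur atom, S2, that bears a methyl group, a doubly bonded oxygen and O4, and it is drawn with a defined configuration. O4 is joined to the methylene carbon C7, and C7 to C9, which carries a nitro group and a double bond to the terminal methylene carbon C3. C3-C9 drops to a single bond, C9-C7 rises to a double bond, and O4-S2 rises to a double bond. At the saddle point the reacting atoms S2, O4, C7, C9 and C3 form a ring of five atoms. In the product `[CH2:7]=[C:9]([CH2:3][S:2](C)(=O)=[O:4])[N+](=O)[O-]`, S2 bears two doubly bonded oxygens and C3, and C7 is now the terminal methylene carbon of the alkene. On geometries from B3LYP-D3(BJ)/def2-SVP throughout: electronic energies in the gas phase, with barriers from the reactant at its lowest located minimum. This step's barrier is 32.1 kcal/mol at B3LYP-D3(BJ)/def2-SVP and 29.7 kcal/mol at ωB97M-V/def2-TZVP: it moves by -2.4 kcal/mol. Computed alike, 98 steps of its class show a median move of +0.7 kcal/mol; eight of ten are found in the span from -0.7 kcal/mol to +1.6 kcal/mol: this step lies under the lower end of that span. The median move of the class, +0.7 kcal/mol, falls short of the allowance in size, so the allowance weighs more; on a next step computed alike the B3LYP-D3(BJ)/def2-SVP barrier and the class's median together estimate the barrier that ωB97M-V/def2-TZVP would give, allowance 1.4 kcal/mol: of the steps counted, eight of ten or more bear that out. If nothing is added, this step's barrier at B3LYP-D3(BJ)/def2-SVP is 2.4 kcal/mol off the one at ωB97M-V/def2-TZVP; after the median is added the sum, 32.8 kcal/mol, stands 3.1 kcal/mol away, outside the allowance; for this one step adding the median widens the miss. This step belongs to the 98 steps counted.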